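The 3-cyanophenyl member: `C[N+:5]([B-:3](F)(F)[CH2:7][C:9](c1cccc(C#N)c1)=[CH2:6])=[CH2:1]>>C[N:5]([B:3](F)F)[CH2:1][CH2:6][C:9](c1cccc(C#N)c1)=[CH2:7]`

The 4-fluorophenyl member: `C[N+:5]([B-:3](F)(F)[CH2:7][C:9](c1ccc(F)cc1)=[CH2:6])=[CH2:1]>>C[N:5]([B:3](F)F)[CH2:1][CH2:6][C:9](c1ccc(F)cc1)=[CH2:7]`

Read from left to right, both reactions drawn here are of one class: each is a transfer of the allyl group from boron to the imine carbon within the adduct of an allylborane with an imine, over a ring of six, giving an aminoborane.

The one change is the aryl group on C9: a benzene ring with a cyano group meta to C9 in the 3-cyanophenyl member, and a benzene ring with a fluorine para to C9 in the 4-fluorophenyl member. The rest of the two drawings is identical. In each reactant, boron B3 carries two fluorines and the allyl chain, bonded through C7. N5 is bonded to B3, carries a methyl group and is double-bonded to the methylene carbon C1. B3 is drawn with the negative formal charge, N5 with the positive one. In the allyl chain, C7 is a methylene on C9, and C9 is double-bonded to the terminal methylene C6.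

In both members, C6-C1 forms and C7-B3 breaks. C6-C9 drops to a single bond, C9-C7 rises to a double bond, and N5-C1 drops to a single bond. The ring of the transfer runs C1, N5, B3, C7, C9, C6. C9 stands in that ring and neither gains nor loses a bond partner, and the changed group sits on it, next to C6 and C7. Each product is neutral: N5 keeps its methyl group and the difluoroboryl group and carries the chain C1, C6, C9, where C9 bears the aryl group and a double bond to the methylene C7.

The geometries come from B3LYP-D3(BJ)/def2-SVP for both kinds of energy, the harmonic frequencies from the same level; for either member a barrier is the height above the reactant at its lowest located minimum; two barriers that lie 1.0 kcal/mol or less apart count as too close to call; every barrier below is computed at B3LYP-D3(BJ)/def2-SVP in the gas phase; 298.15 K and 1 atm, ideal gas, are the conditions of the free energies.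

In electronic energy the barrier is 4.7 kcal/mol for the 3-cyanophenyl member and 3.2 kcal/mol for the 4-fluorophenyl member; between the two lies a gap of 1.5 kcal/mol, the 4-fluorophenyl member being the lower.

In free energy one finds a barrier of 6.4 kcal/mol for the 3-cyanophenyl member and of 4.8 kcal/mol for the 4-fluorophenyl member; the 4-fluorophenyl member's is the lower by 1.6 kcal/mol.

Going from electronic energy to free energy, the barrier of the 3-cyanophenyl member moves by +1.7 kcal/mol, that of the 4-fluorophenyl member by +1.6 kcal/mol; taken as the 4-fluorophenyl member's barrier less the 3-cyanophenyl member's, the gap is -1.5 kcal/mol in electronic energy and -1.6 kcal/mol in free energy, a move of 0.1 kcal/mol.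

Taking the counted pairs of the class together, 182 pairs of 134 reactions, the same change of the kind of energy moves a barrier by 1.6 kcal/mol in the median and a pair's gap by 0.3 kcal/mol, sizes without sign; eight of ten gaps move by 0.6 kcal/mol or less; the order that is called in electronic energy, in 117 pairs, stands in free energy in 106, is turned round in none and is too close to call in 11; this pair is among those counted.

With a further pair of the class in view, what the gap is in electronic energy serves as the estimate in free energy, and eight of ten stay within 0.6 kcal/mol of that; the barriers themselves move at least twice as far: 1.6 kcal/mol in the median against 0.3 kcal/mol; these numbers are on the change of the kind of energy alone, not on how true the harmonic treatment is.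

Here the gap moves by 0.1 kcal/mol, which is within the allowance of 0.6 kcal/mol; the pair's order holds: the 4-fluorophenyl member has the lower barrier in electronic energy and in free energy.

How often such an estimate holds was counted on some computed cases of the class; for further cases it may hold less often.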